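`COc1ccc([N+:8]([BH3-:9])=[CH2:1])cc1`

One group separates the two reactions: the substituent on N8. It is 4-methoxyphenyl in `COc1ccc([N+:8]([BH3-:9])=[CH2:1])cc1` and acetoxymethyl in `CC(=O)OC[N+:8]([BH3-:9])=[CH2:1]`. Everything else in the two reactants is the same. The step as drawn for the 4-methoxyphenyl member is `COc1ccc([N+:8]([BH3-:9])=[CH2:1])cc1>>COc1ccc([N:8]([BH2:9])[CH3:1])cc1`, and the acetoxymethyl member goes through the same change of bonds. H9 leaves B9 and goes to C1: the H9-C1 bond forms and the B9-H9 bond breaks. N8 is bonded to both B9 and C1. The exchanged group sits on that nitrogen, next to the atoms that hold the moving hydrogen.

What has to be known? How high is the barrier in each member, and does the exchange move it? What does each transition state look like, bond by bond? Where does each step end?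

The barrier comes first, and its terms need stating. Energies are given in electronic energy at ωB97M-V/def2-TZVP//B3LYP-D3(BJ)/def2-SVP in the gas phase and a barrier is counted from the reactant at its lowest located minimum, unless something else is named. For this pair of reactants, going from the 4-methoxyphenyl member to the acetoxymethyl member lowers the barrier in electronic energy above the reactant at its lowest located minimum at ωB97M-V/def2-TZVP//B3LYP-D3(BJ)/def2-SVP in the gas phase by 1.4 kcal/mol, from 27.5 kcal/mol to 26.1 kcal/mol.

That is a statement about two energies; the structures at the saddle point still have to be looked at. The bond orders are of Wiberg's kind, in the IAO basis, at B3LYP-D3(BJ)/def2-SVP. Where on the path does the saddle point sit? The transition state is early in both members.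

C1 is double-bonded to N8, the atom bearing the exchanged group. The next bond to ask about is H9-C1, the one forming at that carbon. How far does H9 stand from C1 in each member? The calculation finds that H9-C1 at the transition state of the acetoxymethyl member, 2.09 Å, is longer than that bond at the transition state of the 4-methoxyphenyl member, 1.98 Å.

B9 is bonded to N8 as well. What of B9-H9, of the progress of the two bonds, and of how evenly they change? The two members are about the same in the B9-H9 distance, the mean share of their change in bond order that the two forming and breaking bonds have made and the synchronicity, all at the transition state.

Past the saddle point lies the product, `BN(C)c1ccc(OC)cc1` for the 4-methoxyphenyl member and `BN(C)COC(C)=O` for the acetoxymethyl member. As computed, the reaction energy in electronic energy between the reactant and the product, each at its lowest located minimum at ωB97M-V/def2-TZVP//B3LYP-D3(BJ)/def2-SVP in the gas phase for the acetoxymethyl member, -33.2 kcal/mol, is lower than that for the 4-methoxyphenyl member, -31.0 kcal/mol.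

Does the H9-C1 distance at the transition state go along with the barrier here?

In this pair the lower barrier in electronic energy above the reactant at its lowest located minimum at ωB97M-V/def2-TZVP//B3LYP-D3(BJ)/def2-SVP in the gas phase goes with the longer H9-C1 distance at the transition state.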